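Notes for later. The forecaster had the structures, the bonds that change, the level and the medium to go on. What it could not see was any number from the calculation.

The reaction as drawn: `COC(=O)[c:3]1c(=O)o[cH:5][cH:4][cH:1]1.COC[CH:9]=[CH2:6]>>COC[C@@H:9]1[C@@:3]2(C(=O)OC)C(=O)O[C@H:5]([CH:4]=[CH:1]2)[CH2:6]1`.

As drawn, from left to right, this step is a Diels-Alder reaction of a 2-pyrone with an alkene.

Partner A is `COC(=O)[c:3]1[cH:1][cH:4][cH:5]oc1=O`, which bears C1, C3, C4 and C5, and partner B is `[CH2:6]=[CH:9]COC`, which bears C6 and C9.

Reading the drawing: C3 bears the ester group and sits next to the ring carbonyl, and C5 is the ring carbon bonded to the ring oxygen. C9 carries the methoxymethyl group, and C6 is the methylene end of the alkene. Two bonds form, C3-C9 and C5-C6. C3-C1, C4-C5 and C9-C6 each drop to a single bond, and C1-C4 rises to a double bond.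

Now the forecast. The forecaster reasoned that partner A was electron-poor through its ring carbonyl and ester. It reasoned that partner B was only weakly donating, but mistakenly credited that donation to the remote alkoxy group, which is cut off from the alkene by a saturated carbon and withdraws inductively. The forecaster also expected the ring to pay a price in lost stabilization. It concluded that both points would raise the barrier.

For the lengths, the forecaster expected C5-C6 to be the shorter and more advanced bond because it joined the oxygen-bearing terminus, which the forecaster mistook for the more nucleophilic end of the diene (it is the more electrophilic one), to the unsubstituted alkene end. The forecaster expected C3-C9 to stay longer because it joined two substituted carbons with a weaker orbital match.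

For the position, the forecaster reasoned that the lost ring stabilization would be set against two strong new bonds. It concluded that the transition state would sit roughly midway, with partial bonds neither very long nor close to formed, and that it would be central.

Now the calculation. What follows is electronic energy at PBE0-D3(BJ)/def2-SVP on geometries from B3LYP-D3(BJ)/def2-SVP in the gas phase wherever nothing else is named, with each barrier counted from the complex of the two partners.

For the climb itself the calculation gives a barrier of 16.9 kcal/mol in electronic energy above the complex of the two partners at PBE0-D3(BJ)/def2-SVP//B3LYP-D3(BJ)/def2-SVP in the gas phase. The blind forecast of 22.0 kcal/mol for the barrier in electronic energy above the complex of the two partners at PBE0-D3(BJ)/def2-SVP//B3LYP-D3(BJ)/def2-SVP in the gas phase was 5.1 kcal/mol too high.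

Next, the shape of the path: the path runs in one stage, and the saddle point on it has a single imaginary frequency of 510i cm-1.

The optimised saddle point has C3-C9 measuring 2.40 Å at the transition state. The forecast of 2.40 Å for C3-C9 was exactly right, which counts as a hit.

The other new bond comes in with C5-C6 measuring 2.05 Å. The forecast of 2.15 Å for C5-C6 was 0.10 Å too long, which counts as a hit.

In the product minimum the calculation has C3-C9 measuring 1.58 Å at the product end of the path and C5-C6 measuring 1.54 Å. The step as a whole comes with a -30.7 kcal/mol reaction energy in electronic energy between the minima at the two ends of the path at PBE0-D3(BJ)/def2-SVP//B3LYP-D3(BJ)/def2-SVP in the gas phase.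

Back at the saddle point, with the bonding in view. Bond orders are Wiberg bond orders in the IAO basis and charges are IAO charges, at B3LYP-D3(BJ)/def2-SVP.

The new bonds stand at a C3-C9 bond order of 0.29 at the transition state and a C5-C6 bond order of 0.46. Around the old ring the computed values are a C1-C4 bond order of 1.51, a C3-C1 bond order of 1.33 and a C4-C5 bond order of 1.29. The alkene bond of partner B shows a C9-C6 bond order of 1.46.

Looking at the motion over the saddle point, C3-C9 makes up 28% of the stretching of the two forming bonds in the imaginary mode, and C5-C6 makes up 72% of the stretching of the two forming bonds in the imaginary mode.

Between the partners, partner A has taken up 0.11 e of charge at the transition state, and partner B has given up 0.11 e of charge at the transition state.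

Then the progress of each new bond: C3-C9 has covered 31% of the way to its product bond order at the transition state, and C5-C6 has covered 47% of the way to its product bond order. C5-C6 is further along than C3-C9 at the transition state. The two forming bonds have made 39% of their change in bond order on average at the transition state.

As for where the transition state sits on the path, the blind forecast that the transition state would be central does not hold: this is an early transition state.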